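I start with what is drawn. The reactant is `C[C:5](=O)[NH:3]C[C@@H:9](C)[O:2]O`. N3 bears one hydrogen. It is bonded to the carbonyl carbon C5, which carries a methyl group and the doubly bonded oxygen. On its other side N3 holds a methylene group, and that methylene leads to C9. C9 is a stereocentre with a methyl group and with O2. O2 is the inner oxygen of the hydroperoxide group; the outer oxygen carries the hydrogen.

Now the products, `C[C:5](=O)[O:2]O` and `C[C@@H:9]1C[NH:3]1`. In the first, O2 sits on C5 and still holds its hydroxyl oxygen. In the second, N3, the methylene carbon and C9 make a ring of three atoms.

I go through the bonds. C9-O2 breaks. N3-C5 breaks. C9-N3 forms. C5-O2 forms. Two partners are swapped across two bonds, all in the same step. At the saddle point the reacting atoms N3, C5, O2 and C9 form a ring of four atoms.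

The saddle point and the minima on both sides of it were optimised at B3LYP-D3(BJ)/def2-SVP. Every other level is a single point on those geometries.

What do I want to know? How high is the barrier of this swap? By how much does the number differ once the dispersion term is left out? What does the other level make of it?

I fix the convention: energies are given in electronic energy at B3LYP-D3(BJ)/def2-SVP in the gas phase, unless something else is named, and a barrier is counted from the minimum at the reactant end of the path.

The shifts come before the barriers. I take the dispersion term as the opening case: at B3LYP-D3(BJ)/def2-SVP, in electronic energy, the D3(BJ) dispersion term moves the barrier, counted from the minimum at the reactant end of the path, by 0.7 kcal/mol, which counts as about the same. Next I turn to the second level, and set against B3LYP-D3(BJ)/def2-SVP, M06-2X/def2-TZVP//B3LYP-D3(BJ)/def2-SVP raises the barrier, counted from the minimum at the reactant end of the path, by 3.3 kcal/mol, both in electronic energy in the gas phase.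

Now the barriers, in that order of levels. For the geometry's own level I write down a barrier of 85.8 kcal/mol in electronic energy above the minimum at the reactant end of the path at B3LYP-D3(BJ)/def2-SVP in the gas phase. With the dispersion term removed, the single points yield a barrier of 86.6 kcal/mol in electronic energy above the minimum at the reactant end of the path at B3LYP/def2-SVP//B3LYP-D3(BJ)/def2-SVP in the gas phase. The remaining level has a barrier of 89.1 kcal/mol in electronic energy above the minimum at the reactant end of the path at M06-2X/def2-TZVP//B3LYP-D3(BJ)/def2-SVP in the gas phase.

The reaction energies get their own turn, same order. The geometry's own level has a reaction energy of 35.7 kcal/mol in electronic energy between the minima at the two ends of the path at B3LYP-D3(BJ)/def2-SVP in the gas phase. Then comes a reaction energy of 34.0 kcal/mol in electronic energy between the minima at the two ends of the path at B3LYP/def2-SVP//B3LYP-D3(BJ)/def2-SVP in the gas phase. The final entry is a reaction energy of 30.7 kcal/mol in electronic energy between the minima at the two ends of the path at M06-2X/def2-TZVP//B3LYP-D3(BJ)/def2-SVP in the gas phase.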